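What could the forecaster see, and what could it not? It had the structures, the bonds that change, the level and the medium; it had no number from the calculation. The step as drawn is `O=C1CC[N+:5](=[CH2:2])[N-:8]1.CN(C)C(=O)C[C:3]#[CH:4]>>CN(C)C(=O)C[C:3]1=[CH:4][N:8]2C(=O)CC[N:5]2[CH2:2]1`. As drawn, from left to right, this step is a 1,3-dipolar cycloaddition of an azomethine imine to an alkyne. Partner A is `[CH2:2]=[N+:5]1CCC(=O)[N-:8]1`, which bears C2, N5 and N8, and partner B is `[CH:4]#[C:3]CC(=O)N(C)C`, which bears C3 and C4.

What can be read off the drawing? In partner A a five-membered ring holds N5 and N8, which are bonded to each other. A carbonyl group stands next to N8, and the methylene end C2 is joined to N5 by a double bond. N5 carries the formal plus charge and N8 the formal minus charge. Partner B has the triple bond C3-C4 at its end. C4 carries a hydrogen, and C3 is linked through a methylene group to the dimethylamide group. Two bonds form, C2-C3 and N8-C4. C2-N5 drops to a single bond, and C3-C4 is drawn double in the product. The product is drawn with two five-membered rings that share a nitrogen-nitrogen bond.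

The forecaster judged the alkyne of partner B to be essentially unactivated. It reasoned that delocalisation into the amide should stabilise the anionic nitrogen of partner A and raise the barrier. Against that, the forecaster argued that two strong new sigma bonds should make the step strongly exothermic and the transition state early, with both bonds still long. It expected C2-C3 to be the shorter of the two forming bonds, because the methylene end of the dipole should be the more reactive site. The forecaster concluded that one figure for the barrier should balance these points.

What has to be known to test all this? Does the path pass through a single saddle point, or does it stop at an intermediate? The path runs in one stage.

How long are the forming bonds at that point? The optimised structure has C2-C3 measuring 2.22 Å at the transition state. The forecast of 2.20 Å for C2-C3 was 0.02 Å too short, which counts as a hit. On the nitrogen side the same structure has N8-C4 measuring 2.19 Å. The forecast of 2.38 Å for N8-C4 was 0.19 Å too long. Distances need a yardstick. Here it is C2-C3 measuring 1.52 Å at the product end of the path and N8-C4 measuring 1.39 Å.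

How far has the bonding itself moved? That takes a second measure. The bond orders are of Wiberg's kind, in the IAO basis and the charges are IAO charges, at B3LYP-D3(BJ)/def2-SVP. For the forming bonds, the bond order of C2-C3 at the transition state, 0.33, and that of N8-C4, 0.29, are about the same. Counted against the whole path, C2-C3 stands at 33% of its change in bond order at the transition state, and N8-C4 stands at 27% of its change in bond order. For the pair, the two forming bonds have made 30% of their change in bond order on average. The step shows a synchronicity of 0.91 at the transition state. What of the bonds already present? The structure carries a C2-N5 bond order of 1.40 at the transition state and a C3-C4 bond order of 2.49. As to where the saddle point lies along the path, the blind forecast that the transition state would be early holds: the transition state is early.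

Has charge moved between the partners by this point? Partner A has given up 0.04 e of charge at the transition state, and partner B has taken up 0.04 e of charge at the transition state.

Only now do energies enter, and they need a stated footing. What follows is electronic energy at ωB97M-V/def2-TZVP on geometries from B3LYP-D3(BJ)/def2-SVP in the gas phase, with each barrier counted from the separated molecules, wherever nothing else is named. What is the energy of the whole step? The calculation gives a -59.7 kcal/mol reaction energy between the separate, relaxed molecules of the two sides, in electronic energy at ωB97M-V/def2-TZVP//B3LYP-D3(BJ)/def2-SVP in the gas phase. How high is the climb, and what goes into it? The barrier can be taken apart, partner by partner. The 12.0 kcal/mol of electronic energy to distort partner A, the 11.3 kcal/mol of electronic energy to distort partner B and the electronic interaction energy of -19.7 kcal/mol between them add up to the barrier of 3.6 kcal/mol in electronic energy above the separated molecules at B3LYP-D3(BJ)/def2-SVP in the gas phase. The height that remains to be stated is an 8.1 kcal/mol barrier above the separated molecules, in electronic energy at ωB97M-V/def2-TZVP//B3LYP-D3(BJ)/def2-SVP in the gas phase. The blind forecast of 17.0 kcal/mol for the barrier in electronic energy above the separated molecules at ωB97M-V/def2-TZVP//B3LYP-D3(BJ)/def2-SVP in the gas phase was 8.9 kcal/mol too high.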